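Let us start with what is drawn. The first partner is propene, `C[CH:7]=[CH2:8]`: C7 carries a methyl group and one hydrogen, and C8 is the terminal methylene end. The second partner is `CN1N[C:1](=O)[C:6]1=O`, a ring of four atoms made of two nitrogens and two carbonyl carbons. C1 sits next to the nitrogen that bears a hydrogen, and C6 sits next to the nitrogen that bears a methyl group. C1 and C6 are bonded directly, carbonyl carbon to carbonyl carbon. In the product, `CN1N[C:1](=O)[CH:7](C)[CH2:8][C:6]1=O`, the two alkene carbons stand between them, so the ring now has six atoms. Reading the change off the drawings: C7-C1 forms, C8-C6 forms, C1-C6 breaks, and C7-C8 drops to a single bond.

What would one expect from the drawings alone? The forecaster reasoned that the unsubstituted C8 is the more exposed end of the alkene and should reach its carbonyl carbon most easily. It reasoned that electron density arriving at C6 would push into the antibonding combination of the bond between the two carbonyl carbons, so that C1-C6 should loosen before C8-C6 is made. The forecaster pictured the closure at C7 as a separate event, so the path would run in two stages. The forecaster thought the transition state should sit midway along the bond changes. The forecaster judged that an uncatalysed alkene with a poorly matched orbital picture should face a high barrier.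

Now we walk the path itself. Two conventions go on the board before any number: what follows is electronic energy at B3LYP-D3(BJ)/def2-SVP in the gas phase wherever nothing else is named, with each barrier counted from the complex of the two partners, and by bond order is meant the Wiberg bond order in the IAO basis.

We begin at the reactant end and look at how the two alkene carbons stand to their carbonyl carbons, and at the ring bond between C1 and C6. In the calculation, 1% into the stretch of the path in which the bonds change, the electronic energy at B3LYP-D3(BJ)/def2-SVP in the gas phase stands at 16.3 kcal/mol above the complex of the two partners; C7-C1 is 2.70 Å long (bond order 0.02), C8-C6 is 2.51 Å long (0.07), C1-C6 is 1.66 Å long (0.77).

Where along this stretch is the top? The transition state lies at 51% of the stretch of the path in which the bonds change. On its position, the blind forecast that the transition state would be central holds: judged by how far the bond changes have come, the transition state is central.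

How high is that top? The path's own level yields a barrier of 59.2 kcal/mol in electronic energy above the complex of the two partners at B3LYP-D3(BJ)/def2-SVP in the gas phase. Right beside it we write the second level, with a barrier of 61.6 kcal/mol in electronic energy above the complex of the two partners at ωB97M-V/def2-TZVP//B3LYP-D3(BJ)/def2-SVP in the gas phase. For the height, then, the blind forecast of 38.0 kcal/mol for the barrier in electronic energy above the complex of the two partners at B3LYP-D3(BJ)/def2-SVP in the gas phase lies 21.2 kcal/mol under the calculated value.

Next question: in what sequence do the bonds at C6 change? C8-C6 is half changed at 47% of the stretch of the path in which the bonds change, and C1-C6 is half changed at 51% of that stretch. As to the sequence, the blind forecast that C1-C6 would change before C8-C6 along the path does not hold: along the path C8-C6 and C1-C6 change together. The remaining new bond has its own mark: C7-C1 is half changed at 69% of the stretch of the path in which the bonds change. The blind forecast that the path would run in two stages does not hold: along the path the bonds change in one stage.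

Finally we go to the product end and look at the same three distances again, with the six-membered ring in mind. Computed there, 99% into the stretch of the path in which the bonds change, the electronic energy at B3LYP-D3(BJ)/def2-SVP in the gas phase stands at 2.0 kcal/mol below the complex of the two partners; C7-C1 is 1.87 Å long (bond order 0.79), C8-C6 is 1.49 Å long (0.99), C1-C6 is 2.44 Å long (0.02).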